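`OC[C@H:4]([O:3][CH:8]=[CH2:7])[CH:1]=[CH2:6]`

We start with the ring of atoms in which the bonds change: O3, C4, C1, C6, C7 and C8. At the saddle point these reacting atoms form a ring of six, and its shape there is a boat. We write the reactant as `OC[C@H:4]([O:3][CH:8]=[CH2:7])[CH:1]=[CH2:6]` and the product as `OC/[CH:4]=[CH:1]/[CH2:6][CH2:7][CH:8]=[O:3]`. O3 links C4 to the vinyl group made of C8 and C7, and C4 also carries the second vinyl group, C1 and C6, besides the hydroxymethyl group, which stays as it is.

Now we read the changes off the drawing. C7-C6 forms. O3-C4 breaks. C8-O3 rises to a double bond, and that gives the aldehyde. C4-C1 rises to a double bond, and that gives the new alkene. C7-C8 drops to a single bond. C1-C6 drops to a single bond.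

The saddle point and the minima on both sides are optimised at B3LYP-D3(BJ)/def2-SVP, and each other level is a single point on those geometries. What is open, then? How high is the barrier, and how does the number differ from one level to another for this one saddle point?

A word on bookkeeping as we reach for energies: what follows is electronic energy at B3LYP-D3(BJ)/def2-SVP in the gas phase wherever nothing else is named, with each barrier counted from the reactant at its lowest located minimum.

At the geometry's own level we have a 27.7 kcal/mol barrier in electronic energy above the reactant at its lowest located minimum at B3LYP-D3(BJ)/def2-SVP in the gas phase. Next on the board we write a 28.0 kcal/mol barrier in electronic energy above the reactant at its lowest located minimum at B3LYP/6-31G(d)//B3LYP-D3(BJ)/def2-SVP in the gas phase. With the same basis set and the dispersion term in the name, the calculation returns a 26.6 kcal/mol barrier in electronic energy above the reactant at its lowest located minimum at B3LYP-D3(BJ)/6-31G(d)//B3LYP-D3(BJ)/def2-SVP in the gas phase. Beside it stands a 26.7 kcal/mol barrier in electronic energy above the reactant at its lowest located minimum at B3LYP-D3(BJ)/def2-TZVP//B3LYP-D3(BJ)/def2-SVP in the gas phase. Then comes a 30.4 kcal/mol barrier in electronic energy above the reactant at its lowest located minimum at PBE0-D3(BJ)/def2-TZVP//B3LYP-D3(BJ)/def2-SVP in the gas phase. Our remaining entry is a 36.0 kcal/mol barrier in electronic energy above the reactant at its lowest located minimum at M06-2X/6-311+G(d,p)//B3LYP-D3(BJ)/def2-SVP in the gas phase.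

Now the shifts, in the same order of levels. In electronic energy in the gas phase, the change from B3LYP-D3(BJ)/def2-SVP to B3LYP/6-31G(d)//B3LYP-D3(BJ)/def2-SVP moves the barrier, counted from the reactant at its lowest located minimum, by 0.3 kcal/mol, which counts as about the same. In electronic energy in the gas phase, the change from B3LYP-D3(BJ)/def2-SVP to B3LYP-D3(BJ)/6-31G(d)//B3LYP-D3(BJ)/def2-SVP lowers the barrier, counted from the reactant at its lowest located minimum, by 1.1 kcal/mol. In electronic energy in the gas phase, the change from B3LYP-D3(BJ)/def2-SVP to B3LYP-D3(BJ)/def2-TZVP//B3LYP-D3(BJ)/def2-SVP moves the barrier, counted from the reactant at its lowest located minimum, by 1.0 kcal/mol, which counts as about the same. In electronic energy in the gas phase, the change from B3LYP-D3(BJ)/def2-SVP to PBE0-D3(BJ)/def2-TZVP//B3LYP-D3(BJ)/def2-SVP raises the barrier, counted from the reactant at its lowest located minimum, by 2.7 kcal/mol. In electronic energy in the gas phase, the change from B3LYP-D3(BJ)/def2-SVP to M06-2X/6-311+G(d,p)//B3LYP-D3(BJ)/def2-SVP raises the barrier, counted from the reactant at its lowest located minimum, by 8.3 kcal/mol.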